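The forecaster had the drawn structures, the bonds that change, and the method to be used. It had no energy, no length and no bond order from the calculation.

The starting material is `CC(N)(C=O)CO`, with labels `C[C:9](N)([CH:6]=O)[CH2:7][OH:5]`. The carbon C9 carries a methyl group, an amino group, the aldehyde carbon C6 and the methylene carbon C7, and C7 carries the hydroxyl oxygen O5. The products are `[CH2:7]=[C:9](C)N` and `O=[CH:6][OH:5]`. To get there, C6-O5 forms. C9-C6 breaks and C7-O5 breaks. C9-C7 rises to a double bond. No hydrogen changes its place. The reacting atoms C6, C9, C7 and O5 form a ring of four atoms at the transition state.

The forecaster reasoned that a small cyclic arrangement of this kind would give poor orbital overlap. It expected the breaking of a carbon-carbon bond and a carbon-oxygen bond in one event to be costly. The forecaster thought that the amino group on C9 would stabilise positive charge developing on C7 and C9 as O5 departs, and it thought that the methyl group would help a little as well. The forecaster argued that the aldehyde carbon should accept O5 readily. It also reasoned that a gas-phase calculation would offer nothing to ease charge separation, and so it expected a high barrier all the same. As for the geometry, the forecaster pictured O5 as bridging the two carbons, so both bonds to O5 should be stretched to about the same length. The forecaster concluded that bond making and bond breaking would have come about equally far, so the transition state should lie midway between the two ends.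

Now to the optimised structures, beginning with the oxygen that changes partners. The bond being made ends as a C6-O5 distance of 1.34 Å at the product end of the path, and the saddle point shows a C6-O5 distance of 1.57 Å at the transition state. On this new bond, the forecast of 1.90 Å for C6-O5 is 0.33 Å longer than the calculated value. The bond that O5 gives up starts as a C7-O5 distance of 1.40 Å at the reactant end of the path, and on top of the path the calculation finds a C7-O5 distance of 1.95 Å at the transition state. The forecast of 1.92 Å for C7-O5 is 0.03 Å shorter than the calculated value and counts as a hit. The carbon-carbon bond to the aldehyde carbon goes from a C9-C6 distance of 1.53 Å at the reactant end of the path to a C9-C6 distance of 1.85 Å at the transition state.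

Lengths alone do not say how much of each bond is left. For that question, the bond orders are of Wiberg's kind, in the IAO basis and the charges are IAO charges, at B3LYP-D3(BJ)/def2-SVP. At the saddle point there is C6-O5 with a bond order of 0.69 at the transition state, beside C7-O5 with a bond order of 0.38. The carbon skeleton has C9-C6 with a bond order of 0.53 and C9-C7 with a bond order of 1.23. Counted as progress, C6-O5 stands at 61% of its change in bond order, and C7-O5 stands at 62% of its change in bond order. For the third bond, C9-C6 stands at 44% of its change in bond order. On average the three forming and breaking bonds stand at 56% of their change in bond order. Where the saddle point lies between the two ends: the blind forecast that the transition state would be central holds: this is a central transition state.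

The motion across the top has a single imaginary frequency of 707i cm-1. What remains is the height of the climb. For the energies, the level is ωB97M-V/def2-TZVP//B3LYP-D3(BJ)/def2-SVP in the gas phase and the energies are given in electronic energy, unless something else is named; a barrier is counted from the minimum at the reactant end of the path. The two ends of the path are linked by a -3.0 kcal/mol reaction energy in electronic energy between the minima at the two ends of the path at ωB97M-V/def2-TZVP//B3LYP-D3(BJ)/def2-SVP in the gas phase. The fragmentation has a barrier in electronic energy above the minimum at the reactant end of the path at ωB97M-V/def2-TZVP//B3LYP-D3(BJ)/def2-SVP in the gas phase that comes to 63.4 kcal/mol. Against that number, the blind forecast of 55.0 kcal/mol for the barrier in electronic energy above the minimum at the reactant end of the path at ωB97M-V/def2-TZVP//B3LYP-D3(BJ)/def2-SVP in the gas phase lies 8.4 kcal/mol under the calculated value.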